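`CCC(=O)[C:2](=[CH2:6])[CH2:9][N+:1](C)(C)[O-:5]`

An ethyl ketone group sits on C2, and a nitrogen with two methyl groups and an oxygen sits on C9, as drawn in `CCC(=O)[C:2](=[CH2:6])[CH2:9][N+:1](C)(C)[O-:5]>>CCC(=O)[C:2]([CH2:6][O:5][N:1](C)C)=[CH2:9]`.

As drawn, from left to right, this step is a [2,3]-Meisenheimer rearrangement of an allylic amine oxide.

What links the reacting atoms in `[CH2:6]=[C:2]([CH2:9][N+:1](C)(C)[O-:5])C(=O)CC`? C2 is the hub: a double bond joins it to the terminal methylene C6, and a single bond joins it to the methylene C9. N1, the nitrogen on C9, bears a formal positive charge, and O5, on N1, bears a formal negative charge.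

Which bonds change? C6-O5 forms, and C9-N1 breaks. C6-C2 drops to a single bond, and C2-C9 rises to a double bond.

What is new in `[CH2:9]=[C:2]([CH2:6][O:5][N:1](C)C)C(=O)CC`? O5 now bears C6 as well as N1, and neither of these two atoms carries a formal charge. C6 is now a methylene between C2 and O5, and C9 is the terminal methylene on C2.

In this class one molecule passes through the saddle point; level, geometries and harmonic frequencies: B3LYP-D3(BJ)/def2-SVP, gas phase; both barriers count from the reactant at its lowest located minimum.

No vibration is ever at rest; what all of them keep at absolute zero is the zero-point energy, and its change enters the barrier.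

The electronic barrier of this step, 10.0 kcal/mol, becomes 9.2 kcal/mol with zero-point energy: the correction amounts to -0.8 kcal/mol.

Counted over 91 of the class's steps, the correction has a median of -1.5 kcal/mol; the middle four fifths reach from -1.9 kcal/mol to -0.9 kcal/mol; the step told here lies over that range.

Take 1.5 kcal/mol off a further step's electronic barrier to estimate its barrier with zero-point energy; of the class's counted steps at least four in five lay within the margin, 0.6 kcal/mol.

Applied here the rule yields 8.5 kcal/mol, the calculation 9.2 kcal/mol; that leaves 0.7 kcal/mol, which is outside the margin. With the geometries unchanged, a better level, ωB97M-V/def2-TZVP, gives this step an electronic barrier of 17.3 kcal/mol.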